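The reaction as drawn is `[BH3-:6][NH3+:4].CC(C)[C:7](C1CC1)=[O:2]>>[BH2:6][NH2:4].CC(C)[C@@H:7](C1CC1)[OH:2]`. As drawn, from left to right, this step is a transfer of two hydrogens from an amine borane to a carbonyl group. The amine borane `[BH3-:6][NH3+:4]` joins B6 directly to N4, with a formal negative charge on B6 and a formal positive charge on N4; each of these atoms bears three hydrogens, H6 among those on B6 and H4 among those on N4. The ketone `CC(C)[C:7](=[O:2])C1CC1` has its carbonyl carbon C7 double-bonded to O2, and C7 carries an isopropyl group and a cyclopropyl group, whose ring has three carbons. H6 passes from B6 to C7: the B6-H6 bond breaks and the H6-C7 bond forms. H4 passes from N4 to O2: the H4-N4 bond breaks and the H4-O2 bond forms. In the same step, C7-O2 drops to a single bond. In the alcohol `CC(C)[C@H:7]([OH:2])C1CC1`, C7 bears four different substituents, namely the former H6, the hydroxyl oxygen O2 and the two carbon groups, and it is a stereocentre drawn with one configuration. The product `[BH2:6][NH2:4]` has two hydrogens on each of B6 and N4 and no formal charge on either atom. The barriers told here are electronic energies, all at B3LYP-D3(BJ)/def2-SVP; as its zero a barrier has the separated molecules; a solvent model enters by single points alone, on the geometries optimised in the gas phase. From a conductor-like polarizable continuum model of acetonitrile to the SMD (solvation model based on density) continuum model of acetonitrile this step's barrier goes from 11.6 kcal/mol to 13.0 kcal/mol, and the shift is +1.4 kcal/mol. Among the steps counted for the class, 292 in all, the shifts centre on a median of +1.4 kcal/mol, with eight of ten inside +1.1 kcal/mol to +1.6 kcal/mol; this step is one of the counted; it lies within that span. As for a further step of this class, to get the barrier in the SMD model of acetonitrile, add 1.4 kcal/mol to the one in the conductor-like model of acetonitrile, plus or minus 0.3 kcal/mol, the farthest that the span runs from its median; the margin speaks of the shift alone and leaves open whether either model is right. Put to this step, the rule gives 11.6 kcal/mol plus 1.4 kcal/mol, or 13.0 kcal/mol: to the tenth the barrier computed in the SMD model of acetonitrile; without the 1.4 kcal/mol of the rule the gap is 1.4 kcal/mol.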